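`C1CC[C:8]([CH3:3])([N+:5](=[O:9])[O-:7])C1`

Bonds to track: H3-O7, H3-C3 and C8-N5, in `C1CC[C:8]([CH3:3])([N+:5](=[O:9])[O-:7])C1>>C1CC[C:8](=[CH2:3])C1.[N:5](=[O:9])[OH:7]`. As drawn, from left to right, this step is a five-centre loss of nitrous acid from a nitroalkane. The reactant is a cyclopentane, a five-membered carbon ring. C8 is the ring atom that bears both the methyl carbon C3 and the nitro nitrogen N5, and its other two bonds run to ring methylene carbons. N5 carries a formal positive charge and is double-bonded to O9, while O7 is single-bonded to N5 and carries the formal negative charge. H3 is one of the three hydrogens on C3. It passes from C3 to O7: H3-C3 breaks and H3-O7 forms. C8-N5 breaks, and C3-C8 rises to a double bond. The hydrocarbon product is methylenecyclopentane, with C3 as its methylene end carrying two hydrogens. The other product is nitrous acid, with N5 neutral and double-bonded to O9, and O7 between N5 and H3. Every structure stays as optimised in the gas phase; a solvent model changes the energy alone; the level is B3LYP-D3(BJ)/def2-SVP throughout, and the kind of energy is electronic; each barrier stands above the reactant at its lowest located minimum. This step has a barrier of 40.9 kcal/mol in a conductor-like polarizable continuum model of acetonitrile and one of 41.1 kcal/mol in the SMD (solvation model based on density) continuum model of acetonitrile; that makes a shift of +0.2 kcal/mol. Across the 74 steps counted in this class, the median of the shifts is +0.4 kcal/mol, and +0.1 kcal/mol to +0.7 kcal/mol is the span of eight in ten; this step is one of the counted; it lies within that span. Should a further step of the class come up, the barrier in the conductor-like model of acetonitrile plus 0.4 kcal/mol serves as the estimate of the one in the SMD model of acetonitrile; the margin that goes with the estimate is 0.3 kcal/mol (so far does the span reach from its median); the margin takes up the spread of the shift: how near a continuum model comes to a real solvent is another matter; with 0.3 kcal/mol of margin on 0.4 kcal/mol, eight cases of ten share the sign of the shift, while its size runs from +0.1 kcal/mol to +0.7 kcal/mol. For the step at hand, 40.9 kcal/mol plus 0.4 kcal/mol gives 41.3 kcal/mol; the barrier computed in the SMD model of acetonitrile is 41.1 kcal/mol; the gap, 0.2 kcal/mol, lies inside the margin; the barrier in the conductor-like model of acetonitrile, left as it is, lies just as far from the value computed in the SMD model of acetonitrile, 0.2 kcal/mol.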